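Note to self, start with the drawing: `CC(=O)[N-:9][N+:3](C)=[CH2:1].c1ccc([C:7]#[CH:2])nc1>>CC(=O)[N:9]1[N:3](C)[CH2:1][C:7](c2ccccn2)=[CH:2]1`. On the left, N9 carries the acetyl group and a formal negative charge. N3 next to it carries a methyl group and a formal positive charge, and it is double-bonded to C1, a methylene end. In the partner, C7 bears the pyridine ring and is triple-bonded to C2, the terminal carbon with its one hydrogen. Across the arrow, C1-C7 forms and N9-C2 forms, and C1-N3 drops to a single bond. C7-C2 stands as a double bond in the drawn product. The product holds a five-membered ring.

The step drawn here, read from left to right, is a 1,3-dipolar cycloaddition of an azomethine imine to an alkyne.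

The forecaster reasoned that the negative charge on N9 would spread onto the acetyl oxygen and that the dipole would therefore be stabilised and less reactive. The forecaster expected C1 to be the electrophilic end of the dipole and C7 to be the nucleophilic end of the alkyne. The pyridine ring should conjugate with the developing C7-C2 double bond and should ease the transition state somewhat. The forecaster argued that two new sigma bonds would take the place of two pi bonds. The ring double bond should gain from conjugation with the pyridine ring and the acetylated nitrogen. The forecaster reasoned that losing the dipole's charge separation would add to the driving force.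

How high is the climb? From here on, energies are given in electronic energy at ωB97M-V/def2-TZVP//B3LYP-D3(BJ)/def2-SVP in the gas phase, unless something else is named, and a barrier is counted from the separated molecules. In the calculation, the saddle point stands at a barrier of 7.8 kcal/mol in electronic energy above the separated molecules at ωB97M-V/def2-TZVP//B3LYP-D3(BJ)/def2-SVP in the gas phase. The blind forecast of 17.0 kcal/mol for the barrier in electronic energy above the separated molecules at ωB97M-V/def2-TZVP//B3LYP-D3(BJ)/def2-SVP in the gas phase was 9.2 kcal/mol too high.

Now the other kinds of energy, one at a time. Zero-point energy is the vibrational energy that a molecule keeps even at absolute zero. Including it brings a barrier of 8.7 kcal/mol in electronic energy with zero-point energy above the separated molecules at ωB97M-V/def2-TZVP//B3LYP-D3(BJ)/def2-SVP in the gas phase. Enthalpy is the next stop, with a barrier of 8.4 kcal/mol in enthalpy above the separated molecules at ωB97M-V/def2-TZVP//B3LYP-D3(BJ)/def2-SVP in the gas phase. Free energy comes after that, and going from electronic energy to free energy (harmonic, 1 atm) at B3LYP-D3(BJ)/def2-SVP in the gas phase raises the barrier, counted from the separated molecules, by 13.6 kcal/mol. The saddle point then stands at a barrier of 21.4 kcal/mol in free energy (harmonic, 1 atm) above the separated molecules at ωB97M-V/def2-TZVP//B3LYP-D3(BJ)/def2-SVP in the gas phase. Treating the low modes after Grimme yields a barrier of 22.3 kcal/mol in free energy (low modes after Grimme, 1 atm) above the separated molecules at ωB97M-V/def2-TZVP//B3LYP-D3(BJ)/def2-SVP in the gas phase. Last comes the standard state. The harmonic treatment there has a barrier of 19.5 kcal/mol in free energy (harmonic, 1 M) above the separated molecules at ωB97M-V/def2-TZVP//B3LYP-D3(BJ)/def2-SVP in the gas phase. The Grimme treatment has a barrier of 20.4 kcal/mol in free energy (low modes after Grimme, 1 M) above the separated molecules at ωB97M-V/def2-TZVP//B3LYP-D3(BJ)/def2-SVP in the gas phase.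

And where does the step lead? The path ends with a reaction energy of -57.7 kcal/mol in electronic energy between the minima at the two ends of the path at ωB97M-V/def2-TZVP//B3LYP-D3(BJ)/def2-SVP in the gas phase. The geometry method gives a reaction energy of -58.5 kcal/mol in electronic energy between the minima at the two ends of the path at B3LYP-D3(BJ)/def2-SVP in the gas phase. The relaxed molecules show a reaction energy of -68.2 kcal/mol in electronic energy between the separate, relaxed molecules of the two sides at ωB97M-V/def2-TZVP//B3LYP-D3(BJ)/def2-SVP in the gas phase. The blind forecast of -48.0 kcal/mol for the reaction energy in electronic energy between the separate, relaxed molecules of the two sides at ωB97M-V/def2-TZVP//B3LYP-D3(BJ)/def2-SVP in the gas phase was 20.2 kcal/mol too high.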